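Notes on one step. The forecaster got the structures, the bonds that change, the level, the medium and what was asked, and it saw no number from the calculation. The reaction as drawn: `C[N-:9][N+:8]#[C:2]c1ccccc1.C[C:5]#[C:4]CO>>C[n:9]1[n:8][c:2](-c2ccccc2)[c:5](C)[c:4]1CO`. As drawn, from left to right, this step is a 1,3-dipolar cycloaddition of a nitrile imine to an alkyne. Partner A is `C[N-:9][N+:8]#[C:2]c1ccccc1`, which bears C2, N8 and N9, and partner B is `C[C:5]#[C:4]CO`, which bears C4 and C5.

Reading the drawing first. N8 sits between C2 and N9 in partner A, with a triple bond to C2. N8 bears a formal plus charge and N9 a formal minus charge. C2 carries the phenyl group and N9 carries a methyl group. In partner B a triple bond joins C4 and C5; C5 carries a methyl group and C4 carries the hydroxymethyl group. Two bonds form, C2-C5 and N9-C4. The product has a five-membered ring.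

The forecaster reasoned that two new sigma bonds and the closing ring should make the step strongly exothermic. The transition state should then sit early on the path, with both forming bonds still long. The forecaster thought the carbon end of the dipole was the more reactive one. It expected C2-C5 to be the shorter of the two forming bonds, with N9-C4 the longer. The forecaster reasoned that the methyl group on C5 would resist that contact a little. It thought the hydroxymethyl group on C4 would be only mildly donating. For the barrier, the forecaster judged the nitrile imine a reactive dipole and the alkyne a decent partner. It thought the phenyl group on C2 would stabilise the dipole and raise the barrier a bit. The forecaster concluded that these points should give one figure for the barrier.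

Now the calculation, and the plain question of how far apart the reacting atoms stand at the saddle point. The optimised structure has a C2-C5 distance of 2.30 Å at the transition state. Concerning that carbon-carbon contact, the forecast of 2.25 Å for C2-C5 was 0.05 Å too short, which counts as a hit. The second contact comes out as an N9-C4 distance of 2.44 Å. The forecast of 2.45 Å for N9-C4 was 0.01 Å too long, which counts as a hit. The finished bonds stand at a C2-C5 distance of 1.43 Å at the product end of the path and an N9-C4 distance of 1.37 Å.

Next, how far the bonding has come at the saddle point. The charges are IAO charges and the bond orders are of Wiberg's kind, in the IAO basis, at B3LYP-D3(BJ)/def2-SVP. The two new contacts show a C2-C5 bond order of 0.24 at the transition state and an N9-C4 bond order of 0.19. The multiple bonds of the two partners show a C2-N8 bond order of 2.04 and a C5-C4 bond order of 2.54. In terms of progress, C2-C5 stands at 18% of its change in bond order, and N9-C4 stands at 15% of its change in bond order. On average the two forming bonds stand at 17% of their change in bond order, with a synchronicity of 0.91 at the transition state. At the transition state, C2-C5 and N9-C4 are about equally far along. The path has a single stage. The blind forecast that the transition state would be early holds: the saddle point is early.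

What about charge? The path opens with a charge of -0.02 e on C2 at the reactant end of the path and reaches a charge of 0.03 e on C2 at the transition state. The other end of partner A shows a charge of -0.28 e on N9 at the reactant end of the path and a charge of -0.23 e on N9 at the transition state. On partner B, the path shows a charge of -0.05 e on C5 at the reactant end of the path and a charge of -0.07 e on C5 at the transition state. The neighbouring atom has a charge of -0.09 e on C4 at the reactant end of the path and a charge of -0.07 e on C4 at the transition state. For the partners as wholes, partner A has given up 0.07 e of charge at the transition state, and partner B has taken up 0.07 e of charge at the transition state.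

Last come the energies. Unless the sentence names something else, read every energy as electronic energy at ωB97M-V/def2-TZVP on geometries from B3LYP-D3(BJ)/def2-SVP in the gas phase and every barrier as measured from the complex of the two partners. Partner A has the HOMO of partner A at -5.8 eV at B3LYP-D3(BJ)/def2-SVP and the LUMO of partner A at -1.4 eV at B3LYP-D3(BJ)/def2-SVP. Partner B has the HOMO of partner B at -7.0 eV at B3LYP-D3(BJ)/def2-SVP and the LUMO of partner B at 0.7 eV at B3LYP-D3(BJ)/def2-SVP. The gap from the HOMO of partner A to the LUMO of partner B at B3LYP-D3(BJ)/def2-SVP, 6.5 eV, is larger than the gap from the HOMO of partner B to the LUMO of partner A at B3LYP-D3(BJ)/def2-SVP, 5.5 eV. Across the whole step the calculation has a reaction energy of -101.3 kcal/mol between the minima at the two ends of the path, in electronic energy at ωB97M-V/def2-TZVP//B3LYP-D3(BJ)/def2-SVP in the gas phase. And how high is the climb to the saddle point? It comes out as a 16.0 kcal/mol barrier above the complex of the two partners, in electronic energy at ωB97M-V/def2-TZVP//B3LYP-D3(BJ)/def2-SVP in the gas phase. The blind forecast of 14.0 kcal/mol for the barrier in electronic energy above the complex of the two partners at ωB97M-V/def2-TZVP//B3LYP-D3(BJ)/def2-SVP in the gas phase was 2.0 kcal/mol too low, which counts as a hit.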